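Both partners can be read straight from the drawing. In `CC(C)[N:7]=[N+:8]=[N-:6]` the isopropyl group sits on N7, N8 is the central atom of the azide chain, and N6 is the bare terminal nitrogen. In `C[C:9](C)=[CH2:1]` two methyl groups sit on C9, while C1 is a methylene end carrying only hydrogens. Each partner has one end that bears substituents and one end that bears none, and the two ends of the azide must bond to the two ends of the alkene.

That leaves two ways to bring the molecules together. On the substituted carbon at terminal nitrogen path, N7-C1 and N6-C9 form, and `CC(C)[N:7]1[CH2:1][C:9](C)(C)[N:6]=[N:8]1` results, with the methylene next to the isopropyl-bearing nitrogen. The other path, substituted carbon at substituted nitrogen, forms N7-C9 and N6-C1 and gives `CC(C)[N:7]1[N:8]=[N:6][CH2:1][C:9]1(C)C`, where the dimethyl carbon stands directly on the nitrogen that bears the isopropyl group. On both paths two bonds form, C1-C9 drops to a single bond, N7-N8 drops to a single bond, and the reacting atoms make up a ring of five atoms at the transition state.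

The forecaster reasoned that the two methyl groups would raise the filled orbital of the alkene and would place its largest coefficient on C1. It reasoned that N6 would be the electrophilic end of the azide. A bond from N6 to C1 should then run ahead of the other new bond, and positive character should fall on C9. The forecaster argued that the two methyls would stabilise that character and that the bare C1 would have nothing to stabilise it in the alternative pairing. The forecaster judged that the approach of the dimethyl carbon to the isopropyl-bearing nitrogen would reduce this electronic preference and would not overturn it. The forecaster expected that the substituted carbon at substituted nitrogen path would have the lower barrier.

Barriers are counted from the separated molecules; unless something else is named they are given in electronic energy, in the gas phase, at ωB97M-V/def2-TZVP//B3LYP-D3(BJ)/def2-SVP. The blind forecast that the substituted carbon at substituted nitrogen path would have the lower barrier does not hold: the barrier in electronic energy above the separated molecules at ωB97M-V/def2-TZVP//B3LYP-D3(BJ)/def2-SVP in the gas phase on the substituted carbon at terminal nitrogen path, 21.9 kcal/mol, and that on the substituted carbon at substituted nitrogen path, 21.2 kcal/mol, are about the same.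

The two saddle points can now be followed in turn. The bond orders are of Wiberg's kind, in the IAO basis and the charges are IAO charges, at B3LYP-D3(BJ)/def2-SVP. The substituted carbon at terminal nitrogen path pairs N7 with C1 and N6 with C9. In the optimised structure, N7-C1 at the transition state of the substituted carbon at terminal nitrogen path, 2.15 Å, and N6-C9, 2.17 Å, are about the same. The other orientation joins the dimethyl carbon to the isopropyl-bearing nitrogen through N7-C9 and the methylene end to the terminal nitrogen through N6-C1. Here, N7-C9 at the transition state of the substituted carbon at substituted nitrogen path, 2.19 Å, is longer than N6-C1, 2.12 Å. As for the position of the saddle points along the two paths, the transition state is early in both paths.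

Side by side, the barrier in electronic energy above the separated molecules at ωB97M-V/def2-TZVP//B3LYP-D3(BJ)/def2-SVP in the gas phase of the substituted carbon at substituted nitrogen path and that of the substituted carbon at terminal nitrogen path lie 0.7 kcal/mol apart, which counts as about the same. The substituted carbon at substituted nitrogen path and the substituted carbon at terminal nitrogen path lie too close to name a winner.

The charges at the two saddle points give another view of the azide ends. For the terminal nitrogen, the charge on N6 at the transition state of the substituted carbon at terminal nitrogen path, -0.19 e, and that at the transition state of the substituted carbon at substituted nitrogen path, -0.18 e, are about the same. The substituted nitrogen carries a charge of -0.21 e on N7 at the transition state of the substituted carbon at terminal nitrogen path and a charge of -0.23 e on N7 at the transition state of the substituted carbon at substituted nitrogen path.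

Beyond the saddle points stand the two ring products, which differ in where the dimethyl carbon sits. For these two rings, the reaction energy in electronic energy between the separate, relaxed molecules of the two sides at ωB97M-V/def2-TZVP//B3LYP-D3(BJ)/def2-SVP in the gas phase on the substituted carbon at terminal nitrogen path, -31.1 kcal/mol, is lower than that on the substituted carbon at substituted nitrogen path, -29.0 kcal/mol.

One more pair of barriers remains, from the method behind the optimised structures. The barrier in electronic energy above the separated molecules at B3LYP-D3(BJ)/def2-SVP in the gas phase on the substituted carbon at substituted nitrogen path, 14.6 kcal/mol, is lower than that on the substituted carbon at terminal nitrogen path, 15.7 kcal/mol.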